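The bonds to be made in `O=[C:2]=[CH:3]Cl.C1COC([CH:9]=[O:8])O1>>O=[C:2]1[C@@H:3](Cl)[C@H:9](C2OCCO2)[O:8]1` are C3-C9 and C2-O8. In the same step, C3-C2 drops to a single bond and C9-O8 drops to a single bond. The step drawn here, read from left to right, is a [2+2] cycloaddition of a ketene with a carbonyl compound to a beta-lactone. On the left stands chloroketene, `O=[C:2]=[CH:3]Cl`: C2 is the central carbon of the cumulated chain, double-bonded to its terminal oxygen and to C3, and C3 carries one hydrogen and the chlorine. Its partner, `[O:8]=[CH:9]C1OCCO1`, is an aldehyde: C9 carries O8 as its carbonyl oxygen, one hydrogen, and a five-membered ring of two oxygens and three carbons, attached through the ring carbon that lies between the two oxygens. On the right stands the product, `O=[C:2]1[O:8][C@@H:9](C2OCCO2)[C@@H:3]1Cl`, whose four-membered ring consists of C2, C3, C9 and O8. In this ring, C2 is the carbonyl carbon, with its exocyclic oxygen; C3 bears the chlorine and one hydrogen; C9 bears one hydrogen and the five-membered ring. C3 and C9 are both stereocentres in the drawing, each with a defined configuration, whereas neither reactant has a stereocentre. The energies are electronic, in the gas phase; by reaction energy is meant the difference between the separate, relaxed molecules of the two sides; the geometries come from B3LYP-D3(BJ)/def2-SVP and stay the same at both levels. For this step the calculation gives a reaction energy of -41.2 kcal/mol at M06-2X/def2-TZVP and of -42.7 kcal/mol at ωB97M-V/def2-TZVP, a shift of -1.5 kcal/mol. Within the class, over 383 counted steps, the median shift is -1.7 kcal/mol, with eight of ten between -2.2 kcal/mol and -1.2 kcal/mol; this step, one of those counted, lies inside that span. Given a further step of the class, take 1.7 kcal/mol off the value at M06-2X/def2-TZVP, and the result estimates its reaction energy at ωB97M-V/def2-TZVP, allowing 0.5 kcal/mol, that span's farthest reach from its median; what the margin covers is the shift's spread among the counted steps, not the error of either level. This step by the rule: -41.2 kcal/mol less 1.7 kcal/mol comes to -42.9 kcal/mol; at ωB97M-V/def2-TZVP the calculation gives -42.7 kcal/mol; 0.2 kcal/mol apart, inside the margin.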